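Start with what sits on the reacting atoms as the structures draw them: `C/[C:6](=[N:8]\c1ccc(Br)cc1)[O:5][c:3]1ccccc1>>C[C:6]([N:8](c1ccc(Br)cc1)[c:3]1ccccc1)=[O:5]`. On the left you have the aryl imidate `C/[C:6](=[N:8]\c1ccc(Br)cc1)[O:5][c:3]1ccccc1`. What is on C6? A methyl group and two heteroatoms: O5 through a single bond and N8 through a double bond. What is on O5, besides C6? A phenyl group, bonded through its ring carbon C3. That ring bears no substituent: every other ring position, the two ortho positions next to C3 included, carries hydrogen. And N8? It carries a para-bromophenyl group, the bromine standing opposite the ring carbon bonded to N8, with hydrogen at both ortho positions of that ring as well. On the right you have `C[C:6](=[O:5])[N:8]([c:3]1ccccc1)c1ccc(Br)cc1`, an acetamide. Its C6 keeps the methyl group, bears O5 as a carbonyl oxygen and is single-bonded to N8, and N8 holds three carbons: C6, the bromophenyl ring carbon and C3.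

The step drawn here, read from left to right, is a Chapman rearrangement.

Now walk through the bonds. Which bond is new? C3-N8 forms: the nitrogen takes up the phenyl ring at the very carbon that held the oxygen. Which bond goes? C3-O5 breaks, and the phenyl group has left the oxygen. What happens in the chain that joins O5, C6 and N8? O5-C6 rises to a double bond, and C6-N8 drops to a single bond. So one bond forms, one breaks and two change order, and all four of them lie among the atoms C3, O5, C6 and N8. What stays put? The methyl group stays on C6, the bromophenyl group stays on N8, and the bromine stays on its ring. Every atom of the reactant reappears in the product, so the two structures are isomers.

A bond's progress is the share made of its change in Wiberg bond order from end to end of the path; the energies, electronic, in the gas phase, at B3LYP-D3(BJ)/def2-SVP, count from the minimum at the reactant end of the path. The barrier comes to 42.1 kcal/mol, the reaction energy to -15.3 kcal/mol. The saddle point in numbers: C3-N8 1.86 Å (bond order 0.49) and C3-O5 1.76 Å (bond order 0.53). 46%: so far, on the mean, the two forming and breaking bonds have come at the saddle point; over 111 steps of the class, computed alike, the median is 46%, and the middle eight tenths run from 45% to 47%: this step lies at that median. These steps split at their median reaction energy, -18.7 kcal/mol: the more downhill half has its saddle points at a median of 46%, the other half at 46%: within a point of each other: in this class the two halves do not part; this step is of the less downhill half. Its class beside two others computed alike, in the order of their median reaction energies; each gives that median and the median of how far the bonds have come at the saddle points: 3,859 steps of the kind a Diels-Alder reaction: -34.9 kcal/mol, 35%; this step's own class, 111 steps: -18.7 kcal/mol, 46%; 108 steps of the kind a retro-Diels-Alder loss of an alkene from a bicyclooctadiene to an arene: -5.2 kcal/mol, 51%. On a next step of this step's class allow for one point to either side of the class's median: eight of ten or more of its steps lie within that.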